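`CS[C:8](=[S:9])[O:6][c:2]1ccccc1-c1ccc(Br)cc1>>CS[C:8]([S:9][c:2]1ccccc1-c1ccc(Br)cc1)=[O:6]`

`CS[C:8](=[S:9])[O:6][c:2]1ccccc1OC(C)C>>CS[C:8]([S:9][c:2]1ccccc1OC(C)C)=[O:6]`

Read from left to right, both reactions drawn here are of one class: each is a 1,3 shift of an aryl group from oxygen to sulfur in O-aryl thiono compounds.

The 4-bromophenyl member and the isopropoxy member share the same reacting core. A central carbon, C8, carries a methylthio group, a double bond to the sulfur S9 and a single bond to the oxygen O6, and O6 is joined to C2 of a benzene ring. The methylthio group has no bond that changes as drawn. In both reactions C2-S9 forms and C2-O6 breaks, so the ring carbon C2 exchanges oxygen for sulfur. In the same step O6-C8 rises to a double bond and C8-S9 drops to a single bond.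

The one group that differs stands on the ring carbon next to C2. It is therefore a neighbour of the atom that exchanges partners, and its own bonds are unchanged as drawn. In the 4-bromophenyl member this group is a second benzene ring, attached through a carbon-carbon bond, with a bromine atom at the ring position opposite that link. In the isopropoxy member it is an oxygen that joins the ring to an isopropyl group. Each product has C8 as a carbonyl carbon, with O6 as its oxygen and two sulfur atoms on it: the methylthio sulfur and S9, which now links C8 to C2. The differing group keeps its place beside C2 in each product.

The kind of energy and the level stay the same throughout: electronic energy, at B3LYP-D3(BJ)/def2-SVP; a barrier means, for both members, the height above the reactant at its lowest located minimum; the energies in both media rest on the geometries optimised in the gas phase; at 1.0 kcal/mol or less a gap counts as too close to call.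

In the gas phase the calculation gives 40.8 kcal/mol for the 4-bromophenyl member and 42.8 kcal/mol for the isopropoxy member; between the two lies a gap of 2.0 kcal/mol, the 4-bromophenyl member being the lower.

In a conductor-like polarizable continuum model of toluene the barrier is 41.4 kcal/mol for the 4-bromophenyl member and 42.8 kcal/mol for the isopropoxy member; the gap is 1.4 kcal/mol, and the lower barrier is the 4-bromophenyl member's.

Between the gas phase and the conductor-like model of toluene the two barriers move by +0.6 kcal/mol (the 4-bromophenyl member) and 0.0 kcal/mol (the isopropoxy member): the gap (the isopropoxy member's barrier less the 4-bromophenyl member's) goes from +2.0 kcal/mol to +1.4 kcal/mol and so moves by 0.6 kcal/mol.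

Over 160 counted pairs, made of 145 reactions of this class, 0.2 kcal/mol is the median size of a barrier's move and 0.1 kcal/mol that of a gap's; eight of ten gaps move by 0.3 kcal/mol or less; taken over the 41 pairs whose gap is called in the gas phase: the same order in the conductor-like model of toluene in 33, the other order in none, too close to call in 8; the class's count takes in this pair too.

When a further pair of the class is taken up, the gap in the conductor-like model of toluene is estimated as the gap in the gas phase, plus or minus 0.3 kcal/mol in eight cases of ten; against a gap's 0.1 kcal/mol, a barrier's own median move is 0.2 kcal/mol: twice as much or more; the 0.3 kcal/mol comes from the spread of the gaps' moves and says nothing of the error of the continuum model.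

Worked on this pair: a move of 0.6 kcal/mol, beyond the allowance of 0.3 kcal/mol; the 4-bromophenyl member has the lower barrier in the gas phase and in the conductor-like model of toluene alike: the order holds.

How often such an estimate holds was counted on some computed cases of the class; for further cases it may hold less often.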